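On seeing `CNC(N)(N)CO`, the forecaster thought of a fragmentation in which a hydrogen is handed across a small ring. As drawn in `N[C:5](N)([NH:8][CH3:9])[CH2:6]O>>N[C-:5](N)[NH+:8]=[CH2:9].O[CH3:6]`, C5-C6 breaks, C9-H9 breaks and C6-H9 forms, and the products are `[CH2:9]=[NH+:8][C-:5](N)N` and `[CH3:6]O`. The reacting atoms H9, C9, N8, C5 and C6 make a ring of five atoms. The forecaster reasoned that a ring of this size would force the hydrogen around a tight angle, and it reasoned that this should add to the cost. The forecaster argued that the product with a formal negative charge on C5 and a formal positive charge on N8 would lie high in energy in the absence of a medium. It reasoned that the amino groups on C5 would do nothing to ease that charge. With products so costly, the transition state was expected to come late on the path. The forecaster pictured the carbon-carbon bond largely gone there, and it pictured the hydrogen already past the midpoint of its journey. The new bond to C6 was therefore expected to stand closer to its final length than the old bond to C9 to its starting length. The barrier was expected to be very high on both counts.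

The geometry comes first. The starting minimum has C5-C6 at 1.55 Å at the reactant end of the path and C9-H9 at 1.11 Å. At the saddle point the calculation gives C6-H9 at 1.52 Å and C5-C6 at 2.77 Å and C9-H9 at 1.37 Å at the transition state, with a single imaginary frequency of 1258i cm-1. The motion along that mode belongs to the hydrogen: C6-H9 makes up 53% of the stretching of the three forming and breaking bonds in the imaginary mode, and C5-C6 makes up 0% of the stretching of the three forming and breaking bonds in the imaginary mode.

How far has each bond changed at that point? For what comes next, the charges are IAO charges and the bond orders are of Wiberg's kind, in the IAO basis, at B3LYP-D3(BJ)/def2-SVP. The calculation finds that C5-C6 stands at 86% of its change in bond order at the transition state, whereas C6-H9 stands at 45% of its change in bond order and C9-H9 stands at 44% of its change in bond order. On the sequence, along the path C5-C6 changes before C9-H9, and along the path C6-H9 and C9-H9 change together. The carbon that departs carries -0.06 e on C6 at the reactant end of the path and then -0.35 e on C6 at the transition state.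

Now the energies, for which the level is ωB97M-V/def2-TZVP//B3LYP-D3(BJ)/def2-SVP in the gas phase and the energies are given in electronic energy, unless something else is named; a barrier is counted from the minimum at the reactant end of the path. The calculation gives a barrier of 73.2 kcal/mol in electronic energy above the minimum at the reactant end of the path at ωB97M-V/def2-TZVP//B3LYP-D3(BJ)/def2-SVP in the gas phase. The step as a whole has a reaction energy of 50.0 kcal/mol in electronic energy between the minima at the two ends of the path at ωB97M-V/def2-TZVP//B3LYP-D3(BJ)/def2-SVP in the gas phase.

The guesses can now be taken one by one. On the height of the climb, the blind forecast of 62.0 kcal/mol for the barrier in electronic energy above the minimum at the reactant end of the path at ωB97M-V/def2-TZVP//B3LYP-D3(BJ)/def2-SVP in the gas phase came out 11.2 kcal/mol too low. On the place of the saddle point, the blind forecast that the transition state would be late does not hold: the saddle point is central. For the new bond to hydrogen, the blind forecast of 1.35 Å for C6-H9 at the transition state came out 0.17 Å too short. For the old one, the forecast of 1.50 Å for C9-H9 came out 0.13 Å too long, which counts as a hit.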